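The bonds at stake appear in this step: `[Au+:4]<-1(<-[C:5](c2c(oc(c2)C(Nc2nc(-c3cccc(c3)OC)cs2)=O)[NH2:3])#[C:1]1C)<-[P:2](C(C)(C)C)(C)C(C)(C)C>>[Au:4](<-[P:2](C(C)(C)C)(C(C)(C)C)C)[C:5]1=[C:1]([NH2+:3]c2c1cc(o2)C(Nc1nc(-c2cc(OC)ccc2)cs1)=O)C`. In the drawing C1-N3 forms while Au4-C1 breaks. What happens here is the attack of an ortho heteroatom on an aryl alkyne bound to gold. The ligands of Au4 at the start include di-tert-butylmethylphosphine, and the alkyne C5-C1 lies side-on to Au4. The system is a singly charged cation, treated without a counterion. The neural network potential OrbMol v2 yielded both geometries and energies. The amino group N3 sits on the furan ring, on the carbon beside the one bearing C5, and C1 carries a methyl group; the new bond closes a five-membered ring fused to the furan.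

The forecaster was given the drawing, the kind of step, the method and a note on the starting form, but no number. The forecaster took the phosphine P2 for a strong donor, which left Au4 a moderate acid rather than a fierce one, and it mistakenly gave the tert-butyl groups the main task of holding the metal linear as it slipped toward C5; linearity is an electronic preference of gold(I) itself. Slippage, it reasoned, put positive character on C1, where the methyl group helped, while the ring-bearing C5 kept the metal. The forecaster judged N3 a reluctant nucleophile, its electron pair shared with a furan carrying an electron-withdrawing amide, and expected it to twist and pyramidalise to attack. It reasoned that the closure was endo, with the alkyne inside the forming ring, so the alkyne had to bend strongly before N3 reached C1, and it judged that the fused rings added strain and that a moderate barrier followed. The product, it argued, confined the charge to a compact ammonium centre with no base to relieve it and gave up the amino conjugation, while a strong metal-vinyl bond and a firmer sigma framework pushed the other way, leaving the step mildly uphill. The forecaster reasoned that an uphill step implied a somewhat late saddle point, and it judged that by then the metal had slipped well toward C5.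

OrbMol v2 was fitted to ωB97M-V/def2-TZVPD; a small network trained at that level on similar steps corrected its electronic energies. Zero-point energy is left out of the electronic energies. The zero is the first minimum, with gas-phase electronic energy. The closure demands a climb of 24.4 kcal/mol to the saddle point. One initial conformer lies behind the barrier. The second minimum sits 16.7 kcal/mol above the first, which leaves a return barrier of 7.7 kcal/mol. Just this one step of the cycle was computed. The guess for the barrier, 18.0 kcal/mol, turned out 6.4 kcal/mol too low. The forecast of 6.0 kcal/mol for end minus start was 10.7 kcal/mol too low. Au4-C5 is 2.31 Å at the outset, 2.09 Å at the top and 2.07 Å at the finish, while C5-C1 goes from 1.23 Å through 1.29 Å at the top to 1.34 Å. The angle Au4-C5-C1 is 73° at the outset, 120° at the top and 128° at the finish, and the angle P2-Au4-C5 is 178° at the top and 179° at the finish. C1-N3 is 2.05 Å at the top and 1.56 Å at the finish, and on C1-N3 at the transition state the forecaster named 1.90 Å, which is 0.15 Å too short. Au4-C1 is 2.95 Å at the top, against 2.28 Å at the outset and 3.07 Å at the finish, and the guess for Au4-C1 at the transition state, 2.80 Å, proved 0.15 Å too short.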